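Note to self on this one: `CCC/[N:1]=[CH:4]/[N:2](CC)[C:9](C)=O>>CCC[N:1](/[CH:4]=[N:2]/CC)[C:9](C)=O`. On the left, N1 carries the propyl group and a double bond to C4, while N2 carries the ethyl group and the acetyl group through C9. C4 stands between the two nitrogens and bears one hydrogen. On the right, the acetyl group sits on N1 beside the propyl group, and N2 keeps the ethyl group and now has the double bond to C4.

The step drawn here, read from left to right, is a 1,3-shift of an acyl group between the two nitrogens of an amidine.

So C9-N1 forms and C9-N2 breaks. N2-C4 rises to a double bond, and C4-N1 drops to a single bond.

The forecaster reasoned that the lone pair of N1 would attack C9 as the bond from C9 to N2 lengthened. The forecaster pictured a concerted move through a small ring of C9, N1, C4 and N2. It expected the amidine to lose much of its conjugation with the acetyl group midway. The forecaster thought that ring and that lost conjugation would dominate the barrier. It argued that the barrier should stay thermally accessible, since N1 would be a reasonably basic nucleophile and N2 an amide nitrogen stabilised by the adjacent imine. The forecaster expected the two isomers to be nearly degenerate, since ethyl and propyl would differ by one methylene unit remote from the reacting centre. It thought the propyl group might be marginally disfavoured on the acylated nitrogen, and that the reaction would then be slightly uphill.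

The level is ωB97M-V/def2-TZVP//B3LYP-D3(BJ)/def2-SVP in the gas phase, the energies are given in electronic energy and a barrier is counted from the reactant at its lowest located minimum, unless something else is named.

For the climb to the saddle point, the calculation gives a 41.1 kcal/mol barrier at ωB97M-V/def2-TZVP//B3LYP-D3(BJ)/def2-SVP in the gas phase, in electronic energy, above the reactant at its lowest located minimum. On that height, the blind forecast of 32.0 kcal/mol for the barrier in electronic energy above the reactant at its lowest located minimum at ωB97M-V/def2-TZVP//B3LYP-D3(BJ)/def2-SVP in the gas phase was 9.1 kcal/mol too low.

The minimum at the reactant end of the path is a starting point of its own. Counting from there, the same saddle point stands at a 37.7 kcal/mol barrier at ωB97M-V/def2-TZVP//B3LYP-D3(BJ)/def2-SVP in the gas phase, in electronic energy, above the minimum at the reactant end of the path.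

Now the same geometries at other levels. The barrier in electronic energy above the reactant at its lowest located minimum in the gas phase, always with the saddle point and the minima on both sides as optimised at B3LYP-D3(BJ)/def2-SVP, comes to 39.5 kcal/mol at B3LYP-D3(BJ)/def2-SVP, 42.7 kcal/mol at M06-2X/6-31G(d), 39.0 kcal/mol at PBE0-D3(BJ)/def2-TZVP, 40.7 kcal/mol at ωB97X-D/def2-TZVP and 41.1 kcal/mol at ωB97M-V/def2-TZVP.

Next come the shifts, one at a time. With B3LYP-D3(BJ)/def2-SVP as the reference, M06-2X/6-31G(d)//B3LYP-D3(BJ)/def2-SVP gives a barrier, counted from the reactant at its lowest located minimum, that is 3.2 kcal/mol higher, in electronic energy in the gas phase. In the same way, with B3LYP-D3(BJ)/def2-SVP as the reference, ωB97X-D/def2-TZVP//B3LYP-D3(BJ)/def2-SVP gives a barrier, counted from the reactant at its lowest located minimum, that is 1.2 kcal/mol higher, in electronic energy in the gas phase. The third comparison: with B3LYP-D3(BJ)/def2-SVP as the reference, PBE0-D3(BJ)/def2-TZVP//B3LYP-D3(BJ)/def2-SVP moves the barrier, counted from the reactant at its lowest located minimum, by no more than 0.5 kcal/mol, in electronic energy in the gas phase: the two values count as about the same.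

Now where the step leads. The path ends with a 0.1 kcal/mol reaction energy at ωB97M-V/def2-TZVP//B3LYP-D3(BJ)/def2-SVP in the gas phase, in electronic energy, between the minima at the two ends of the path. The geometry's own level gives a -0.1 kcal/mol reaction energy at B3LYP-D3(BJ)/def2-SVP in the gas phase, in electronic energy, between the minima at the two ends of the path. Another count gives a 0.6 kcal/mol reaction energy at ωB97M-V/def2-TZVP//B3LYP-D3(BJ)/def2-SVP in the gas phase, in electronic energy, between the reactant and the product, each at its lowest located minimum. The blind forecast of 0.3 kcal/mol for the reaction energy in electronic energy between the reactant and the product, each at its lowest located minimum at ωB97M-V/def2-TZVP//B3LYP-D3(BJ)/def2-SVP in the gas phase was 0.3 kcal/mol too low, which counts as a hit.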